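Take the reaction as drawn and look straight at what sits on the reacting atoms: `C[Si](C)(C)[N:5]=[N+:1]=[N-:7].CC(=O)N[CH:9]=[CH2:8]>>CC(=O)N[C@H:9]1[N:7]=[N:1][N:5]([Si](C)(C)C)[CH2:8]1`. What does the azide carry? In `C[Si](C)(C)[N:5]=[N+:1]=[N-:7]` a trimethylsilyl group sits on N5, one end of the chain of three nitrogens: a silicon atom with three methyl groups, bonded directly to a reacting atom. The other end, N7, carries no group and is drawn with a formal negative charge, while N1 stands in the middle with a formal positive charge. And the alkene? In `CC(=O)N[CH:9]=[CH2:8]` C9 bears one hydrogen and the nitrogen of an acetamide group, and that nitrogen in turn holds the acetyl group with its carbonyl. C8 is a plain methylene end with two hydrogens. So each molecule has one substituent at its reacting atoms: silicon on N5, the amide nitrogen on C9.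

As drawn, from left to right, this step is a 1,3-dipolar cycloaddition of an azide to an alkene.

What must happen at these atoms? Two new bonds form, N5-C8 and N7-C9, one from each end of the azide to one carbon of the alkene. Which end meets which carbon? As drawn, N5 with its silicon bonds to the methylene carbon C8, and N7 bonds to C9, the carbon with the acetamide group. C8-C9 drops to a single bond, and so does N5-N1. N1-N7 is drawn as a double bond on both sides of the arrow. No bond breaks as drawn.

What do you get? The product is `CC(=O)N[C@H:9]1[N:7]=[N:1][N:5]([Si](C)(C)C)[CH2:8]1`, with a five-membered ring running from C9 through N7, N1, N5 and C8 back to C9. The trimethylsilyl group stays on N5, which now holds three single bonds, to silicon, N1 and C8. The acetamide group stays on C9, which now carries four different substituents and is drawn with one configuration. C8 remains a methylene, now between N5 and C9.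

And at the saddle point? There the reacting atoms N5, N1, N7, C9 and C8 form a ring of five atoms. How far have N5-C8 and N7-C9 come at that point, and where does this step stand among its like?

Counted from the complex of the two partners, the energies are electronic, at B3LYP-D3(BJ)/def2-SVP in the gas phase; how far a bond has come is measured by the share made of its change in Wiberg bond order from end to end of the path. 26.2 kcal/mol is the barrier, -10.3 kcal/mol the reaction energy. The saddle point in numbers: N5-C8 2.03 Å (bond order 0.42) and N7-C9 2.15 Å (bond order 0.36). 41%: so far, on the mean, the two forming bonds have come at the saddle point; over 434 steps of the class, computed alike, the median is 35%, and the middle eight tenths run from 26% to 39%: this step lies over the upper end of that span. Up to a reaction energy of -21.0 kcal/mol, their median, these steps make up the more downhill half, with saddle points at a median of 34%; the other half at 37%: in this class the bonds have come less far at the saddle points of the more downhill steps; this step is of the less downhill half. Taken class by class, 87 classes computed alike: the classes' saddle points lie at a median of 27% in the third with the most downhill median reaction energies (-107.9 kcal/mol to -31.5 kcal/mol), 39% in the middle third, 51% in the third at the uphill end (-9.5 kcal/mol to +39.7 kcal/mol); this step's class, at -21.0 kcal/mol, belongs to the middle third; for related steps textbooks know this direction, the more downhill the earlier the saddle point, as the Hammond postulate.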